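`CC[C@@H]1[C@@H](C(=O)OC)[C@:2]2(C)[N:4]=[CH:7][C@H:5]1[N:3]=[N:8]2>>CC[C@@H]1[C@@H](C(=O)OC)[C:2](C)=[N:4][CH:7]=[CH:5]1.[N:3]#[N:8]`

`COC(=O)[C@H]1[C@H](C(F)(F)F)[C@@H:5]2[CH:7]=[N:4][C@@:2]1(C)[N:8]=[N:3]2>>COC(=O)[C@H]1[C@H](C(F)(F)F)[CH:5]=[CH:7][N:4]=[C:2]1C.[N:3]#[N:8]`

The pair shown is made of two reactions of a single class: each time, from left to right as drawn, a retro-Diels-Alder loss of dinitrogen from the bridged adduct of an azine and an alkene or allene.

One swap separates the two structures: the ethyl member has an ethyl group on a ring carbon, and the trifluoromethyl member has a trifluoromethyl group on that ring carbon. Left-hand side, in each member: one bicyclic molecule with bridgeheads C2 and C5, which are joined by three bridges of two atoms each. One bridge is N8-N3, drawn double. One is N4-C7, drawn double. The third is a two-carbon bridge that holds the varied group on one carbon and the ester group on the other. Right-hand side, in each member: two molecules, dinitrogen and a six-membered ring made of C2, N4, C7, C5 and the two carbons of that bridge.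

C2-N8 and N3-C5 break in both members. N8-N3, double on the left, is the triple bond of dinitrogen on the right. C2-N4 rises to a double bond. C5-C7 rises to a double bond. C7-N4 drops to a single bond.

Now the varied group. It stands on no atom whose bonds change. Its ring carbon is bonded directly to C5, on both sides, which puts the group next to C5: on the left C5 is the bridgehead carrying N3, on the right C5 is one end of the C5-C7 double bond. C2 is further off, with the ester-bearing carbon in between.

One definition serves both members: right-hand side less left-hand side, taken between the separate, relaxed molecules of the two sides; in the solvent model no structure is relaxed again: reactants and products stand as optimised in the gas phase; two reaction energies within 1.0 kcal/mol of each other are too close to call; otherwise the more negative one is named as the lower; the reaction energies compared are electronic ones, from the single level B3LYP-D3(BJ)/def2-SVP.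

The ethyl member's reaction energy in the gas phase amounts to -31.7 kcal/mol, the trifluoromethyl member's to -33.1 kcal/mol: the trifluoromethyl member is lower in reaction energy by 1.4 kcal/mol.

In a conductor-like polarizable continuum model of acetonitrile the reaction energy of the ethyl member is -29.0 kcal/mol and that of the trifluoromethyl member -31.4 kcal/mol, so that the trifluoromethyl member lies 2.4 kcal/mol lower.

The difference, the trifluoromethyl member's reaction energy less the ethyl member's, is itself a reaction energy: that of a formal exchange, the trifluoromethyl member's reaction run forwards and the ethyl member's run backwards.

On going from the gas phase to the conductor-like model of acetonitrile the reaction energy of the ethyl member shifts by +2.7 kcal/mol, the one of the trifluoromethyl member by +1.7 kcal/mol; that takes the difference from -1.4 kcal/mol to -2.4 kcal/mol: a change of 1.0 kcal/mol.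

For this class the count runs over 416 pairs, which draw on 385 reactions: this change of medium shifts a reaction energy by 2.4 kcal/mol and the difference within a pair by 0.3 kcal/mol, median sizes; in eight pairs out of ten the difference changes by at most 0.7 kcal/mol; for the 191 pairs that can be ranked in the gas phase, the ranking in the conductor-like model of acetonitrile is the same in 157, reversed in none and too close to call in 34; this pair is one of the pairs counted for the class.

On a further pair from this class, the difference in the gas phase serves as the estimate in the conductor-like model of acetonitrile, to within 0.7 kcal/mol eight times out of ten; in 157 of the 191 ranked pairs the lower member stays the same; single reaction energies are shifted at least twice as much, 2.4 kcal/mol against 0.3 kcal/mol in the median; the counts compare one setting with the other and give no verdict on the continuum model.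

The rule, applied to this pair, misses by 1.0 kcal/mol, outside the 0.7 kcal/mol allowed; and the trifluoromethyl member keeps the lower reaction energy from the gas phase to the conductor-like model of acetonitrile.

How often such an estimate holds was counted on some computed cases of the class; for further cases it may hold less often.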